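Read the drawing with one question in mind, what sits on the reacting atoms: `CCC(=O)c1ccc(-[c:5]2[n:7][s:6][c:9](=O)[o:1]2)cc1>>CCC(=O)c1ccc([C:5]#[N+:7][S-:6])cc1.O=[C:9]=[O:1]`. The step drawn here, read from left to right, is a loss of carbon dioxide from a 1,3,4-oxathiazol-2-one to a nitrile sulfide.

What sits on C5? A benzene ring, joined to C5 by a single bond. At the position para to that link, the benzene ring carries a propanoyl group, a ketone carbonyl with an ethyl chain on it. That ketone lies outside the labelled atoms and stands unchanged on both sides of the arrow. What sits on C9? An exocyclic carbonyl oxygen, which carries no label and stays on C9 from left to right. And the other ring atoms? N7, S6 and O1 carry no substituent.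

Now the ring itself. Walk round it from C5: C5 is bonded to N7, N7 to S6, S6 to C9, C9 to O1, and O1 back to C5. That makes a ring of five atoms, three of them heteroatoms. C5 bears the benzene ring, N7 and O1; C9 bears the carbonyl oxygen, S6 and O1.

Which bonds change? Two bonds break, C5-O1 and S6-C9, and these two share no atom. Cutting both divides the ring into two pieces: a chain of C5, N7 and S6, and a unit of C9 and O1. The nitrogen-sulfur bond stays in place. Two further ring bonds change their order, C5-N7 and C9-O1. Nothing forms between atoms that were apart.

What is new on the right? The ring is gone, and there are two molecules. In the nitrile sulfide, C5-N7 is a triple bond, N7 has a formal positive charge and S6, at the end of the chain, a formal negative charge. In carbon dioxide, C9 has double bonds to O1 and to the carbonyl oxygen.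

Counted from the reactant at its lowest located minimum; in this class one molecule passes through the saddle point; all at B3LYP-D3(BJ)/def2-SVP, geometries and harmonic frequencies too, as an ideal gas at 298.15 K and 1 atm. A Gibbs free energy of activation adds to the electronic barrier the changes in zero-point energy, thermal enthalpy and, times minus the temperature, entropy. This reaction's barrier: 34.4 kcal/mol in electronic energy, 31.0 kcal/mol in free energy; the correction is -3.4 kcal/mol. The entropy term alone comes to -1.8 kcal/mol: a single molecule keeps its translation and nearly all its rotation on the way to the saddle point. Over 197 counted reactions of the class: a median of -3.4 kcal/mol, -4.0 kcal/mol to -2.9 kcal/mol for four in five; here it lies inside that range. Among these reactions a correction of -3.4 kcal/mol brought the electronic barrier to the one in free energy, within a margin of 0.6 kcal/mol, in at least four cases in five. Here: 31.0 kcal/mol with the median correction, 31.0 kcal/mol by the calculation: 0.0 kcal/mol apart, inside the margin. This step's electronic barrier is better taken from ωB97M-V/def2-TZVP, which on the same geometries gives 42.4 kcal/mol.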